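Student: What barrier does this step have, and how long are the two bonds to the moving hydrogen at the saddle point?

Tutor: Begin with the drawn structures: `[c:3]1(-c2ccncc2)nc(Nc2ccc3CCCc3c2)s[c:2]1[CH2:4]O.c12c(C(=O)[N:8]([O:5])C1=O)cccc2>>[c:3]1(-c2ccncc2)nc(Nc2cc3c(CCC3)cc2)s[c:2]1[CH:4]O.c12c(cccc1)C([N:8]([OH:5])C2=O)=O`. On the left stands the substrate. Its carbon C4 carries a hydroxyl group and the hydrogen H4, and C4 is bonded to C2 of a five-membered ring that holds sulfur and nitrogen. C3, the ring neighbour of C2, carries a pyridine ring, and a further ring carbon carries an amine nitrogen bound to a fused bicyclic aryl group. Beside the substrate stands the phthalimide oxyl, with the radical oxygen O5 on the nitrogen N8, and N8 lies between two carbonyl groups. On the right, the former H4 is bonded to O5, and C4 has lost H4 and keeps its hydroxyl group as a carbon radical. So C4-H4 breaks and H4-O5 forms.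

The reaction is a hydrogen atom transfer to the phthalimide N-oxyl radical.

Let us reason as somebody would who has only these drawings. The forecaster was given the drawings, the bonds that change, the method and what was asked, but no number. The forecaster reasoned that C4-H4 should be weak because the radical at C4 would spread into the ring through C2 and would gain from the lone pair of the hydroxyl oxygen. It thought the new bond at O5 would be fairly strong because the two acyl groups on N8 should destabilise the oxyl. The forecaster thought the oxyl would be electrophilic and the carbon a hydride-like donor, so polar effects should help keep the barrier down. It argued that the partners could also bond through the hydroxyl group or the amine hydrogen and could stack their flat rings. Part of that contact would be lost on reaching a geometry with C4, H4 and O5 in line, and that should raise the barrier. Planarisation at C4 should add some further cost. The forecaster reasoned that a transfer releasing energy should have a somewhat early transition state. It thought C4-H4 would be stretched moderately from its normal length, and H4-O5 should be of similar length and well above a finished oxygen-hydrogen bond.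

Now the calculation. Energies and structures were taken from a neural network potential, OrbMol v2. The potential imitates ωB97M-V with def2-TZVPD. Electronic energies were corrected by a small network taught on related steps at the potential's target DFT level. For what comes next, the measure is gas-phase electronic energy, from the complex of the two partners.

The step costs a barrier of 20.4 kcal/mol. The blind guess of 10.0 kcal/mol for the barrier ended up 10.4 kcal/mol too low. One arrangement and conformer of the partners was followed, and a lower one may exist.

Now the geometry, and the bond that breaks. The substrate shows C4-H4 measuring 1.09 Å at the start of the path. Next comes C4-H4 at 1.26 Å at the transition state. The guess of 1.27 Å for C4-H4 proved 0.01 Å too long.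

Three neighbouring bonds deserve a look as well. For C4-C2 the three pictures show C4-C2 measuring 1.50 Å at the path's reactant end, C4-C2 at 1.46 Å at the transition state and C4-C2 at 1.37 Å at the path's end. For C2-C3 they show a C2-C3 separation of 1.36 Å in the path's first minimum, C2-C3 at 1.38 Å at the saddle point and C2-C3 at 1.42 Å at the path's product end. For N8-O5 they show N8-O5 of length 1.25 Å at the path's start, N8-O5 at 1.31 Å in the transition state and N8-O5 at 1.36 Å at the end of the path.

That leaves the bond that forms, and the hydroxy imide shows H4-O5 measuring 0.97 Å at the product end of the path. Next to it stands H4-O5 at 1.32 Å in the transition state. The guess of 1.26 Å for H4-O5 ended up 0.06 Å too short. Zero-point energy is left out of the electronic energies, and a hydrogen moves in this step. Not drawn is a hydrogen bond at all three points, from a hydroxyl hydrogen that stays on its atom to a carbonyl oxygen (two bonds from N8).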